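Let us draw all four pairs on the board and look at what sits on the reacting atoms. The plainest pair comes out as `[CH:8]#[N+:1][CH2-:6].N#CC[CH:2]=[CH2:5]>>N#CC[C@@H:2]1[CH2:6][N:1]=[CH:8][CH2:5]1`. Its three-atom partner is `[CH:8]#[N+:1][CH2-:6]`: C8 is triply bonded to N1, N1 bears a formal plus charge, and C6 is a methylene end with a formal minus charge. Its other partner is `N#CC[CH:2]=[CH2:5]`: C5 is a terminal methylene doubly bonded to C2, and C2 carries a methylene that ends in the cyano group. We use this alkene in all four pairs.

What has to happen can be read from the labels. C8-C5 forms, C6-C2 forms, and C5-C2 drops to a single bond. We end at `N#CC[C@H:2]1[CH2:5][CH:8]=[N:1][CH2:6]1`, a five-membered ring that holds C2, C6, N1, C8 and C5, with a double bond joining N1 and C8.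

The one thing we vary is the group on C8. In the hydrogen member that group is a lone hydrogen. The phenyl member starts from `[CH2-:6][N+:1]#[C:8]c1ccccc1`, the ethyl member from `[CH2-:6][N+:1]#[C:8]CC` and the methyl member from `[CH2-:6][N+:1]#[C:8]C`. The variation therefore sits directly on a reacting atom, at one end of the three-atom chain and two bonds away from C6. We can sort the members as drawn: in the methyl and ethyl members a saturated carbon is bonded to C8, in the phenyl member a ring carbon is, and in the hydrogen member no carbon is.

Now let us follow a forecaster who reasoned from these drawings alone. The forecaster reasoned that whatever steadies the dipole would lower its energy and raise the barrier. With hydrogen on C8 the dipole should be the least steadied and the least encumbered of the four, so it should have the smallest barrier. Methyl was expected to donate weakly and to add some size at C8, and that should nudge the barrier up. Ethyl should behave much like methyl, but the forecaster thought that its slightly greater size and its freedom to lose would put it a little above methyl. The forecaster argued that phenyl would spread the charge over its ring and lower the energy of the dipole. That spreading should be partly undone as C8 bonds to C5, so phenyl should stand highest of the four. The forecaster expected that the two alkyl members would stay close together and that phenyl would stand clear above them.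

Now we go to the calculation. Here the level is ωB97M-V/def2-TZVP//B3LYP-D3(BJ)/def2-SVP in the gas phase, energies are told in electronic energy and a barrier is measured from the separated molecules, save where something else is named. The blind forecast that the barriers would rise in the order the hydrogen member, the methyl member, the ethyl member and the phenyl member does not hold: in rising order of the barrier in electronic energy above the separated molecules at ωB97M-V/def2-TZVP//B3LYP-D3(BJ)/def2-SVP in the gas phase: the ethyl member, 3.5 kcal/mol, and the methyl member, 3.8 kcal/mol, about the same; the phenyl member, 5.2 kcal/mol, and the hydrogen member, 5.9 kcal/mol, about the same. Across the four members we have a range of 2.4 kcal/mol between the lowest and the highest value of the barrier in electronic energy above the separated molecules at ωB97M-V/def2-TZVP//B3LYP-D3(BJ)/def2-SVP in the gas phase in the series. Next to that stands a range of 2.5 kcal/mol between the lowest and the highest value of the barrier in electronic energy above the separated molecules at B3LYP-D3(BJ)/def2-SVP in the gas phase in the series.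

Which other quantity should we write beside the barriers? We begin with the reaction energy, the step from the separate pair to the finished ring. In rising order of the reaction energy in electronic energy between the separate, relaxed molecules of the two sides at ωB97M-V/def2-TZVP//B3LYP-D3(BJ)/def2-SVP in the gas phase: the ethyl member, -79.9 kcal/mol, and the methyl member, -79.9 kcal/mol, and the phenyl member, -79.7 kcal/mol, about the same; the hydrogen member, -76.9 kcal/mol.

Now we go to the saddle point and ask how far apart the reacting atoms stand. Take the pair of carbons at the end of the chain that bears the varied group: in rising order of the length of C8-C5 at the transition state: the phenyl member, 2.31 Å; the hydrogen member, 2.35 Å, and the ethyl member, 2.37 Å, and the methyl member, 2.37 Å, about the same. At the other end of the chain, in rising order of the length of C6-C2 at the transition state: the hydrogen member, 2.53 Å; the phenyl member, 2.57 Å, and the ethyl member, 2.59 Å, and the methyl member, 2.59 Å, about the same. Within a single member we can lay the two distances next to each other, and the phenyl member is a good place to try it: C8-C5 at the transition state of the phenyl member, 2.31 Å, is shorter than C6-C2, 2.57 Å. We write the hydrogen member underneath: C8-C5 at the transition state of the hydrogen member, 2.35 Å, is shorter than C6-C2, 2.53 Å.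

A distance is one way of looking at a forming bond, and the bond order is another. Bond orders are Wiberg bond orders in the IAO basis, at B3LYP-D3(BJ)/def2-SVP. Starting with the hydrogen member, C8-C5 stands at 26% of its change in bond order at the transition state of the hydrogen member, and C6-C2 stands at 24% of its change in bond order. C8-C5 and C6-C2 are about equally far along at the transition state of the hydrogen member. On the phenyl line of the board, C8-C5 stands at 26% of its change in bond order at the transition state of the phenyl member, while C6-C2 stands at 24% of its change in bond order. At the transition state of the phenyl member, C8-C5 and C6-C2 are about equally far along. For the ethyl line we write that C8-C5 stands at 25% of its change in bond order at the transition state of the ethyl member, and C6-C2 stands at 22% of its change in bond order. The methyl line completes the board: C8-C5 stands at 24% of its change in bond order at the transition state of the methyl member, and C6-C2 stands at 22% of its change in bond order. Looking down all four lines, the transition state is early in all four members.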